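Student: If the cyanomethyl group of this rearrangement is swapped for a trifluoroacetyl group, what happens to the barrier and to the transition state?

Tutor: Start with what you can read off the drawings. The two reactants are `[CH2:3]=[CH:4][O:9][CH2:6]/[CH:7]=[CH:8]\CC#N` and `[CH2:3]=[CH:4][O:9][CH2:6]/[CH:7]=[CH:8]\C(=O)C(F)(F)F`. In both, the vinyl end, C3 and C4, is bound to O9. O9 is tied to the methylene carbon C6, and C6 to the double bond between C7 and C8. The varied group stands on C8, an atom that gains a bond: C3-C8 forms and O9-C6 breaks in the same step. At the transition state the reacting atoms form a ring of six atoms, a chair. In the cyanomethyl member a saturated carbon stands between C8 and the cyano group. In the trifluoroacetyl member a carbonyl carbon is bonded directly to C8.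

From these structures the forecaster reasoned that the cyanomethyl group would act only through an inductive pull. It should leave the barrier close to that of the plain rearrangement. The forecaster pictured the trifluoroacetyl carbonyl as a strong acceptor conjugated with the double bond. The forecaster supposed that the vinyl end would push density toward C8 as C3-C8 forms, and that the carbonyl would stabilize the charge building up there, a picture that is probably mistaken, since that carbonyl makes C7, not C8, the electrophilic end of the double bond. The forecaster expected part of this gain to be given back through the conjugation lost from the reactant. The forecaster concluded that the trifluoroacetyl member would have the lower barrier, and it guessed a size for the gap.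

Unless something else is named, an energy here is an electronic energy at ωB97M-V/def2-TZVP on geometries from B3LYP-D3(BJ)/def2-SVP in the gas phase, and a barrier is counted from the reactant at its lowest located minimum. On the ranking of the two members, the blind forecast that the trifluoroacetyl member would have the lower barrier does not hold: the barrier in electronic energy above the reactant at its lowest located minimum at ωB97M-V/def2-TZVP//B3LYP-D3(BJ)/def2-SVP in the gas phase for the trifluoroacetyl member, 35.3 kcal/mol, is higher than that for the cyanomethyl member, 33.3 kcal/mol. The blind forecast of 3.0 kcal/mol for the gap by which the trifluoroacetyl member would lie below the other, both barriers taken in electronic energy above the reactant at its lowest located minimum at ωB97M-V/def2-TZVP//B3LYP-D3(BJ)/def2-SVP in the gas phase, came out 5.0 kcal/mol too large. From one member to the other, the barrier in electronic energy above the reactant at its lowest located minimum at ωB97M-V/def2-TZVP//B3LYP-D3(BJ)/def2-SVP in the gas phase of the trifluoroacetyl member lies 2.0 kcal/mol above that of the cyanomethyl member.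

Now look inside each transition state, one bond at a time. Bond orders are Wiberg bond orders in the IAO basis, at B3LYP-D3(BJ)/def2-SVP. The varied group stands on C8. The next bond to ask about is C3-C8. The two members are about the same in the mean share of their change in bond order that the two forming and breaking bonds have made and the share of its change in bond order that C3-C8 has made, all at the transition state. Then comes the breaking bond, O9-C6. O9-C6 has made 54% of its change in bond order at the transition state of the cyanomethyl member, and O9-C6 has made 59% of its change in bond order at the transition state of the trifluoroacetyl member.

Now set the two bonds of each member side by side. At the transition state of the cyanomethyl member, C3-C8 is less advanced than O9-C6. At the transition state of the trifluoroacetyl member, C3-C8 is less advanced than O9-C6.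

How evenly do the bonds change? The synchronicity at the transition state of the cyanomethyl member, 0.74, is larger than that at the transition state of the trifluoroacetyl member, 0.67. Where does each transition state sit on the path? The transition state is central in both members. And where does the step end? The reaction energy in electronic energy between the separate, relaxed molecules of the two sides at ωB97M-V/def2-TZVP//B3LYP-D3(BJ)/def2-SVP in the gas phase for the trifluoroacetyl member, -15.2 kcal/mol, is higher than that for the cyanomethyl member, -19.7 kcal/mol.

One further view of the barriers comes from the level that supplied the geometries. The barrier in electronic energy above the reactant at its lowest located minimum at B3LYP-D3(BJ)/def2-SVP in the gas phase for the cyanomethyl member, 27.8 kcal/mol, and that for the trifluoroacetyl member, 28.3 kcal/mol, are about the same.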